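`COC(OC)[CH2:5][OH:9].C/[CH:1]=[N:8]/C`

Notes to self. C5 carries the hydroxyl oxygen O9, the hydrogen H5 and a carbon with two methoxy groups on it, and H9 sits on O9. In the other partner C1 carries a methyl group and is double-bonded to N8, which carries a methyl group too. As drawn, the step is `COC(OC)[CH2:5][OH:9].C/[CH:1]=[N:8]/C>>COC(OC)[CH:5]=[O:9].C[CH2:1][NH:8]C`. As drawn, from left to right, this step is an uncatalysed transfer of two hydrogens from an alcohol to an imine.

H5 goes from C5 to C1 and H9 goes from O9 to N8. H5-C1 and H9-N8 form, while H5-C5 and O9-H9 break. C5-O9 rises to a double bond and C1-N8 drops to a single bond.

The forecaster reasoned that with no catalyst both hydrogens would have to travel in one cyclic arrangement. It reasoned that the hydride would have to leave C5 with limited help from O9. The forecaster thought the imine would be a weak hydride acceptor until the proton arrived at N8. Those two demands should set the height of the barrier. It reasoned that the arriving proton would activate C1, so H9 should move ahead of the hydride and the path should run in two stages. It thought the breaking bond H5-C5 would change before the forming bond H5-C1. The forecaster concluded that the transition state would be late because the proton transfer would be largely complete and H5-C5 would be stretched at the saddle.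

Conventions for these notes: energies are given in electronic energy at B3LYP-D3(BJ)/def2-SVP in the gas phase, unless something else is named, and a barrier is counted from the complex of the two partners. Charges are IAO charges and bond orders are Wiberg bond orders in the IAO basis.

Watch H9 and H5 here: 25% into the stretch of the path in which the bonds change, the electronic energy at B3LYP-D3(BJ)/def2-SVP in the gas phase stands at 24.0 kcal/mol above the complex of the two partners; H5-C1 is 1.72 Å long (bond order 0.11), H9-N8 is 1.40 Å long (0.29), H5-C5 is 1.13 Å long (0.82), O9-H9 is 1.08 Å long (0.59).

Where does the transition state lie? The transition state lies at 46% of the stretch of the path in which the bonds change. On its position, the blind forecast that the transition state would be late does not hold: judged by how far the bond changes have come at the transition state, 53% on average (under 40% early, over 60% late), the transition state is central; the per cent of the stretch says where it lies on the way, which is another measure.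

For the climb, the calculation finds a barrier in electronic energy above the complex of the two partners at ωB97M-V/def2-TZVP//B3LYP-D3(BJ)/def2-SVP in the gas phase that comes to 38.4 kcal/mol. Beside it stands a barrier in electronic energy above the complex of the two partners at B3LYP-D3(BJ)/def2-SVP in the gas phase that comes to 33.0 kcal/mol. The blind forecast of 37.0 kcal/mol for the barrier in electronic energy above the complex of the two partners at B3LYP-D3(BJ)/def2-SVP in the gas phase came out 4.0 kcal/mol too high.

Do the bonds change together or one after the other? Along the path H9-N8 changes before H5-C5. The blind forecast that the path would run in two stages does not hold: the path runs in one stage. For the two bonds at H5, the forecast that H5-C5 would change before H5-C1 along the path stays open: the calculation does not settle it.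

The atoms to look at next are C1 and N8: 73% into the stretch of the path in which the bonds change, the electronic energy at B3LYP-D3(BJ)/def2-SVP in the gas phase stands at 22.5 kcal/mol above the complex of the two partners; H5-C1 is 1.16 Å long (bond order 0.76), H9-N8 is 1.03 Å long (0.82), H5-C5 is 1.66 Å long (0.16), O9-H9 is 1.69 Å long (0.08).

At 73% of that stretch the path is not yet at its end: the energy there lies 14.6 kcal/mol above the minimum at the product end of the path. Across the path the calculation gives a reaction energy of 7.9 kcal/mol in electronic energy between the minima at the two ends of the path at B3LYP-D3(BJ)/def2-SVP in the gas phase.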